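The forecaster thought of a hydride-like transfer inside a small ring when it saw `N[C:8](=O)[O:1][CH2:6]O` set beside `O[CH:6]=[O:1]` and `N[CH:8]=O`. The drawn structures give the frame for that thought. In the reactant C8 is bonded to O1, O1 to C6, and C6 to H6. C8 also bears an amino group and a carbonyl oxygen, and C6 also bears a hydroxyl group. In the products the former H6 sits on C8, and O1 belongs to the fragment that keeps C6. Between the two pictures C8-H6 forms, C6-H6 breaks and C8-O1 breaks, and C6-O1 rises to a double bond. The four reacting atoms C6, O1, C8 and H6 form a ring of four atoms at the transition state.

The forecaster reasoned that positive charge developing on C6 would be stabilised by the lone pairs of its two oxygen neighbours. It reasoned that the amino lone pair should make C8 a reluctant acceptor of H6, which would push the barrier upward. The forecaster pictured the migrating hydrogen as bridging two carbons at a poor angle in the four-membered ring, so a demanding barrier was expected. It thought that the oxygen substituents on C6 should keep that barrier below what a plain alkyl hydride shift would need. For the geometry, the forecaster expected C6-H6 to be stretched but not completely broken. It expected C8-O1 to be considerably elongated, since it reasoned that the cleavage would have to advance before C8 could accept H6. The forecaster judged that both changes would stand near their middle, so it expected a central transition state.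

The geometry of the saddle point comes next. The calculation gives C8-H6 at 1.38 Å and C6-H6 at 1.36 Å and C8-O1 at 1.84 Å at the transition state. On the two bonds to H6: C8-H6 at the transition state, 1.38 Å, and C6-H6, 1.36 Å, are about the same. For the electronic description, the charges are IAO charges and the bond orders are of Wiberg's kind, in the IAO basis, at B3LYP-D3(BJ)/def2-SVP on the data set's geometries. On the shares of change at the saddle point: C8-H6 has made 42% of its change in bond order at the transition state, C6-H6 has made 53% of its change in bond order, and C8-O1 has made 64% of its change in bond order. On the two bonds at C8: at the transition state, C8-H6 is less advanced than C8-O1. As an overall figure, on average the three forming and breaking bonds stand at 53% of their change in bond order at the transition state. For the bond that turns into the carbonyl group of `[O:1]=[CH:6]O`, the calculation gives a bond order of 1.17 for C6-O1. The charges that the calculation gives for the migrating hydrogen and its acceptor are a charge of 0.06 e on H6 and a charge of 0.51 e on C8.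

The remaining question is how high the saddle point stands. For what follows, energies are given in electronic energy at B3LYP-D3/TZVP in the gas phase, unless something else is named, and a barrier is counted from the reactant as the data set optimised it on its own. The saddle point and the energies, at B3LYP-D3/TZVP, come from the RGD1 data set, which assigned the saddle point to this reaction with a trained classifier and reports no path followed from it at a DFT level; ours, on the data set's geometries, are the bond orders and charges, at B3LYP-D3(BJ)/def2-SVP. The calculation gives a barrier in electronic energy at B3LYP-D3/TZVP in the gas phase (above the reactant as the data set optimised it on its own) that comes to 77.2 kcal/mol. For the balance of the two sides it gives a reaction energy of 12.1 kcal/mol in electronic energy at B3LYP-D3/TZVP in the gas phase (between the molecules of the two sides, each as the data set optimised it on its own). The back reaction has a 65.1 kcal/mol reverse barrier in electronic energy at B3LYP-D3/TZVP in the gas phase (above the separate products, each as the data set optimised it on its own).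

The verdicts can now be taken item by item. On the height of the barrier: the blind forecast of 52.0 kcal/mol for the barrier in electronic energy at B3LYP-D3/TZVP in the gas phase (above the reactant as the data set optimised it on its own) was 25.2 kcal/mol too low. On the breaking bond to hydrogen: the blind forecast of 1.38 Å for C6-H6 at the transition state was 0.02 Å too long, which counts as a hit. On the breaking carbon-oxygen bond: the forecast of 1.85 Å for C8-O1 was 0.01 Å too long, which counts as a hit. On the position of the saddle point: the blind forecast that the transition state would be central holds: the saddle point is central.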